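What sits on the reacting atoms of `COc1cc[c:1](-[c:4]2[n:8][o:2][c:9](=O)[o:7]2)cc1`? The molecule holds a five-membered ring of C4, N8, O2, C9 and O7. C4 bears an aryl group through C1, and this aryl ring carries a methoxy group on the carbon opposite C1. C4 is bonded to N8 and O7 within the ring. C9 stands between O2 and O7 and also carries an exocyclic carbonyl oxygen. N8 and O2 are bonded directly to each other.

Which bonds must change on the way to `COc1cc[c:1]([N:8]=[C:4]=[O:7])cc1` and `O=[C:9]=[O:2]`? In `COc1cc[c:1]([N:8]=[C:4]=[O:7])cc1` the aryl carbon C1 is bonded to N8, and C4 stands between N8 and O7. C1-N8 forms and C1-C4 breaks, which moves the aryl group from carbon to nitrogen. N8-O2 and C9-O7 break as well, and C9 leaves with O2 and its carbonyl oxygen as carbon dioxide. One bond forms and three break.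

What would one expect from these structures alone? The forecaster reasoned that N8-O2 was the weakest link and should stretch at the start of the path. Aryl migration was expected as a response to electron deficiency at N8. The forecaster argued that N8 had to lose O2 before it could accept the aryl group. N8-O2 should therefore change before C1-N8. The forecaster expected the aryl shift to come on the product side of the transition state. The forecaster pictured two stages passing through one transition state: ring opening, then the shift. The forecaster judged that the transition state should lie central, with little product character yet. The forecaster reasoned that nitrogen-oxygen cleavage would govern the barrier.

Where do the atoms stand near the reactant end of the path? For the energies, what follows is electronic energy at B3LYP-D3(BJ)/def2-SVP in the gas phase wherever nothing else is named, with each barrier counted from the minimum at the reactant end of the path. For the bonds, bond orders are Wiberg bond orders in the IAO basis and charges are IAO charges. Look at the gap between C1 and N8 and at the ring bonds N8-O2 and C9-O7: 1% into the stretch of the path in which the bonds change, the electronic energy at B3LYP-D3(BJ)/def2-SVP in the gas phase stands at 11.5 kcal/mol above the minimum at the reactant end of the path; C1-N8 is 2.39 Å long (bond order 0.01), C1-C4 is 1.50 Å long (0.99), N8-O2 is 1.48 Å long (0.94), C9-O7 is 1.47 Å long (0.87).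

Where is the summit, and how high is it? The transition state lies at 32% of the stretch of the path in which the bonds change. The climb to this saddle point comes to a 41.4 kcal/mol barrier in electronic energy above the minimum at the reactant end of the path at B3LYP-D3(BJ)/def2-SVP in the gas phase. Beside it stands a 44.6 kcal/mol barrier in electronic energy above the minimum at the reactant end of the path at ωB97M-V/def2-TZVP//B3LYP-D3(BJ)/def2-SVP in the gas phase. The blind forecast of 32.0 kcal/mol for the barrier in electronic energy above the minimum at the reactant end of the path at B3LYP-D3(BJ)/def2-SVP in the gas phase lies 9.4 kcal/mol under the calculated value. As to the place of the saddle point on the path, the blind forecast that the transition state would be central holds: judged by how far the bond changes have come, the transition state is central.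

Do the bonds change together or one after the other? The forecast that N8-O2 would change before C1-N8 along the path holds: along the path C1-N8 lags behind N8-O2. For the two bonds at N8, N8-O2 reaches half of its change at 25% of the stretch of the path in which the bonds change, and C1-N8 reaches half of its change at 54% of that stretch. For the remaining pair, C9-O7 reaches half of its change at 21% of that stretch, and C1-C4 reaches half of its change at 59% of that stretch. C9-O7 is further along than C1-N8 at the transition state. At the transition state, C1-C4 and C1-N8 are about equally far along.

What does the aryl group do on the product side of the saddle point? Look at C1 between its two partners, C4 and N8: 74% into the stretch of the path in which the bonds change, the electronic energy at B3LYP-D3(BJ)/def2-SVP in the gas phase stands at 1.8 kcal/mol above the minimum at the reactant end of the path; C1-N8 is 1.53 Å long (bond order 0.81), C1-C4 is 1.80 Å long (0.27), N8-O2 is 2.59 Å long (0.00), C9-O7 is 2.43 Å long (0.02).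

How many stages does the whole passage have? The blind forecast that the path would run in two stages does not hold: the path runs in one stage.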